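The bonds to be made and broken carry their atom labels in the reaction as drawn: `COC[NH2+:7][BH3-:3].C/[N:4]=[CH:5]/c1ccoc1>>COC[NH:7][BH2:3].C[NH:4][CH2:5]c1ccoc1`. The step drawn here, read from left to right, is a transfer of two hydrogens from an amine borane to an imine. The amine borane `[BH3-:3][NH2+:7]COC` joins N7 to B3. N7 carries the formal positive charge, a methoxymethyl group and two hydrogens, one of them H7, while B3 carries the formal negative charge and three hydrogens, one of them H3. The imine `C/[N:4]=[CH:5]/c1ccoc1` has a double bond between N4 and C5. N4 bears a methyl group; C5 bears one hydrogen and a furan ring, attached through a ring carbon that has no bond to the ring oxygen. Two bonds break, H7-N7 and B3-H3. Two bonds form, H7-N4 and H3-C5, and C5-N4 drops to a single bond. New in the products `[BH2:3][NH:7]COC` and `C[NH:4][CH2:5]c1ccoc1` are a hydrogen, H7, on N4 and a second hydrogen, H3, on C5, while N7 and B3 carry no formal charge. In this class two molecules meet at the saddle point; its barriers here are measured from the separated molecules, at B3LYP-D3(BJ)/def2-SVP, gas phase, on that level's own geometries and harmonic frequencies. No vibration is ever at rest; what all of them keep at absolute zero is the zero-point energy, and its change enters the barrier. On this step a correction of -2.2 kcal/mol links the electronic barrier, 8.0 kcal/mol, to the barrier with zero-point energy, 5.8 kcal/mol. Among 113 steps of this class the correction runs from -1.9 kcal/mol to -0.8 kcal/mol in four cases of five, with -1.4 kcal/mol as its median; the step told here lies under that range. Expect a further step's barrier with zero-point energy to be its electronic barrier less 1.4 kcal/mol, with a margin of 0.6 kcal/mol, as in at least four of five counted steps of the class. For this step the median correction gives 6.6 kcal/mol, the computed barrier 5.8 kcal/mol: a gap of 0.8 kcal/mol, outside the margin. On the same geometries the more reliable ωB97M-V/def2-TZVP gives this step an electronic barrier of 15.4 kcal/mol.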